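Start with what the drawing can vouch for: the reacting carbon carries two identical side chains, each a methylene group bearing an ethoxy group. The reaction as drawn is `CCOC[C:2](COCC)=[O+:9][O-:5]>>CCOC[C:2]1(COCC)[O:9][O:5]1`. On the left, C2 is double-bonded to O9, which has a formal positive charge and carries O5, with a formal negative charge. The product as drawn is uncharged and holds a three-membered ring. C2-O5 is the new bond, and C2-O9 drops to a single bond.

The step drawn here, read from left to right, is a closure of a carbonyl oxide to a dioxirane.

How high is the barrier to this step? A sceptic asks two things before accepting any figure: which kind of energy is meant, and counted from where? Unless something else is named, an energy here is an electronic energy at ωB97M-V/def2-TZVP on geometries from B3LYP-D3(BJ)/def2-SVP in the gas phase, and a barrier is counted from the reactant at its lowest located minimum. On that convention, the step faces a 22.4 kcal/mol barrier in electronic energy above the reactant at its lowest located minimum at ωB97M-V/def2-TZVP//B3LYP-D3(BJ)/def2-SVP in the gas phase.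

What happens once the vibrations enter? With zero-point energy, the saddle point stands at a 22.3 kcal/mol barrier in electronic energy with zero-point energy above the reactant at its lowest located minimum at ωB97M-V/def2-TZVP//B3LYP-D3(BJ)/def2-SVP in the gas phase. Enthalpy is the next kind to check, and the step shows a 21.7 kcal/mol barrier in enthalpy above the reactant at its lowest located minimum at ωB97M-V/def2-TZVP//B3LYP-D3(BJ)/def2-SVP in the gas phase.

And free energy? The harmonic treatment yields a 23.7 kcal/mol barrier in free energy (harmonic, 1 atm) above the reactant at its lowest located minimum at ωB97M-V/def2-TZVP//B3LYP-D3(BJ)/def2-SVP in the gas phase. Set against the bare electronic energy, going from electronic energy to free energy (harmonic, 1 atm) at B3LYP-D3(BJ)/def2-SVP in the gas phase raises the barrier, counted from the reactant at its lowest located minimum, by 1.3 kcal/mol.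

How are the soft vibrations handled? The treatment of low modes after Grimme gives each vibration an entropy between that of a harmonic oscillator and that of a free rotor, nearer the rotor the softer the vibration, and it leaves zero-point energy and enthalpy harmonic. This treatment yields a 23.1 kcal/mol barrier in free energy (low modes after Grimme, 1 atm) above the reactant at its lowest located minimum at ωB97M-V/def2-TZVP//B3LYP-D3(BJ)/def2-SVP in the gas phase. Again set against the bare electronic energy, going from electronic energy to free energy (low modes after Grimme, 1 atm) at B3LYP-D3(BJ)/def2-SVP in the gas phase moves the barrier, counted from the reactant at its lowest located minimum, by 0.7 kcal/mol, which counts as about the same.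

Does the standard state matter? The harmonic treatment in the other standard state yields a 23.7 kcal/mol barrier in free energy (harmonic, 1 M) above the reactant at its lowest located minimum at ωB97M-V/def2-TZVP//B3LYP-D3(BJ)/def2-SVP in the gas phase. The treatment of low modes in that standard state yields a 23.1 kcal/mol barrier in free energy (low modes after Grimme, 1 M) above the reactant at its lowest located minimum at ωB97M-V/def2-TZVP//B3LYP-D3(BJ)/def2-SVP in the gas phase.

One question remains: is the reactant's lowest minimum where the path itself begins? The end of the path is a starting point of its own, and the calculation places there a 19.6 kcal/mol barrier in electronic energy above the minimum at the reactant end of the path at ωB97M-V/def2-TZVP//B3LYP-D3(BJ)/def2-SVP in the gas phase.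

Where does the step lead? The step has a -20.5 kcal/mol reaction energy in electronic energy between the minima at the two ends of the path at B3LYP-D3(BJ)/def2-SVP in the gas phase. It also has a -24.6 kcal/mol reaction energy in electronic energy between the minima at the two ends of the path at ωB97M-V/def2-TZVP//B3LYP-D3(BJ)/def2-SVP in the gas phase.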